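`[RhH:1]<-1(<-[C-]#[O+])(<-[C-]#[O+])(<-[CH:3](=[CH2:4]1)Cc1[nH]c(c(n1)-c1ccccc1)-c1ccccc1)<-[P](C(C)C)(C(C)C)C(C)C`

The organic partner is a terminal alkene, C3 and C4, held side-on on Rh1, and C3 carries a methylene that leads to a diphenylimidazole ring. How much does it cost this alkene to take H1 from the metal? Let us start from the step itself: `[RhH:1]<-1(<-[C-]#[O+])(<-[C-]#[O+])(<-[CH:3](=[CH2:4]1)Cc1[nH]c(c(n1)-c1ccccc1)-c1ccccc1)<-[P](C(C)C)(C(C)C)C(C)C>>[Rh:1](<-[C-]#[O+])(<-[P](C(C)C)(C(C)C)C(C)C)(<-[C-]#[O+])[C@H:3]([CH3:4])Cc1nc(c([nH]1)-c1ccccc1)-c1ccccc1`

The step is an insertion of an alkene into a rhodium-hydrogen bond that gives the branched alkyl. At the start Rh1 holds triisopropylphosphine and two carbon monoxide ligands. Behind both energies and geometries stands OrbMol v2 (a neural network potential). By the drawing, C4-H1 forms, and Rh1-H1 and Rh1-C4 break. The alkene starts turned across the bond from Rh1 to H1 and must line up on the way.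

A forecaster was given the kind of step, the drawing and a short note on the start, and no number. It took the start for an electron-saturated rhodium hydride with the alkene held side-on, and it reasoned that the carbonyls made the hydride fairly labile while the electron-rich phosphine strengthened back-donation to the alkene. It judged that the alkene had to turn until C3, C4, the metal and H1 lay nearly in one plane, a cheap rotation that was still paid within the same barrier and added some strain at a crowded centre. Putting the metal on the substituted C3 brought the phosphine near a secondary alkyl with a large arm, which it thought raised the barrier a little, and it counted on only weak help from the allylic methylene or the imidazole. It saw the product as an unsaturated square-planar alkyl, where a strong carbon-hydrogen bond and a metal-carbon bond replaced the hydride and the alkene hold, though crowding kept the exothermicity mild. It pictured the saddle point as fairly early and four-centred, with the metal-hydrogen bond stretched only a little and C4-H1 still long.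

Now for what the calculation found. Rh1-H1 is 1.57 Å at the start and 1.61 Å at the saddle, and C4-H1 moves from 1.61 Å in the transition structure to 1.09 Å at the end. Rh1-C4 is 2.25 Å in the transition state, and at the saddle point Rh1-C3 reads 2.18 Å. C3-C4 stands at 1.42 Å at the saddle, against 1.39 Å at the start and 1.53 Å at the end. At the transition state the angle C3-Rh1-H1 comes to 79°, and the angle Rh1-H1-C4 measures 89° at the saddle. On C4-H1 in the transition structure the forecaster named 1.75 Å, which is 0.14 Å too long. The guess of 1.66 Å for Rh1-H1 at the transition state lay 0.05 Å too long.

OrbMol v2 approximates ωB97M-V/def2-TZVPD, and a small network trained at that level on like steps corrected its electronic energies. Zero-point energy is not part of the electronic energies, while a hydrogen moves in this step. The scale is gas-phase electronic energy, from the starting form. This step carries an activation barrier of 21.3 kcal/mol. The barrier comes from a single initial conformer. The second minimum sits 4.5 kcal/mol below the first, which leaves 25.8 kcal/mol for the reverse step. The forecast of 13.0 kcal/mol for the barrier turned out 8.3 kcal/mol too low. On end minus start the forecaster gave -5.0 kcal/mol, which is 0.5 kcal/mol too low. The earlier and later steps of the cycle were not calculated. One arrangement of the ligands was computed.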